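Question: for the rearrangement `C[N:9]1[C:6](=O)[C:4]1(C)[NH:7]C>>C/[N:9]=[C:4](/C)[C:6](=O)[NH:7]C`, what would a forecaster expect from the structures alone, and what does the calculation give?

The forecaster could see the two drawn structures, the list of bonds that change, the level of theory and the medium; it saw none of the calculated numbers. The reactant `C[NH:7][C:4]1(C)[C:6](=O)[N:9]1C` holds a ring of three atoms, N9, C6 and C4. C6 bears the carbonyl oxygen, and C4 bears a methyl group and the exocyclic methylamino nitrogen N7. In the product `C/[N:9]=[C:4](/C)[C:6](=O)[NH:7]C` the ring is gone. Between the two pictures N7-C4 breaks, C6-N9 breaks and N7-C6 forms, while C4-N9 rises to a double bond. The reacting atoms N7, C4, N9 and C6 make up a ring of four atoms at the saddle point.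

The forecaster reasoned that opening the small ring should release a good deal of energy, and that the amide and the imine of the product would add to this. It thought that the carbonyl group would make C6 a willing partner for the lone pair of N7. Against this, the forecaster argued that three bonds would have to change at once, and that the migrating nitrogen would need a costly bridging position above the edge between C4 and C6. From these two sides it guessed its barrier. For the geometry, the forecaster pictured N7 roughly between the two carbons, and it expected N7 to be somewhat closer to the carbon that it leaves. It reasoned that attack on a carbonyl carbon should be productive at long range, whereas the bond at the saturated C4 would need more stretching. The forecaster thought that the energy released would pull the saddle point toward the reactant, but that the heavy reorganisation of bonds would keep it in the middle; its guess was a central transition state.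

Now the calculated geometry. The saddle point shows N7-C4 at 1.65 Å and C6-N9 at 2.15 Å and N7-C6 at 2.07 Å at the transition state. A word on the quantities that come next: bond orders are Wiberg bond orders in the IAO basis and charges are IAO charges, at B3LYP-D3(BJ)/def2-SVP on the data set's geometries. The migrating nitrogen has an N7-C4 bond order of 0.66 at the transition state and an N7-C6 bond order of 0.29. The ring bond has a C6-N9 bond order of 0.19, and the imine bond shows a C4-N9 bond order of 1.29. On how far the ring bond has come: C6-N9 stands at 87% of its change in bond order. For the two bonds of N7, N7-C4 stands at 35% of its change in bond order, and N7-C6 stands at 23% of its change in bond order. On the comparison with the ring bond: C6-N9 is further along than N7-C4 at the transition state, and C6-N9 is further along than N7-C6 at the transition state. Over all of them, the three forming and breaking bonds have made 48% of their change in bond order on average at the transition state. The charges at the carbonyl carbon and the ring nitrogen come out as a charge of 0.53 e on C6 and a charge of -0.53 e on N9.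

The energies need their convention: barriers are counted from the reactant as the data set optimised it on its own; unless something else is named they are given in electronic energy, in the gas phase, at B3LYP-D3/TZVP. The saddle point and the energies, at B3LYP-D3/TZVP, come from the RGD1 data set, which assigned the saddle point to this reaction with a trained classifier and reports no path followed from it at a DFT level; ours, on the data set's geometries, are the bond orders and charges, at B3LYP-D3(BJ)/def2-SVP. The data set lists this step in the opposite direction: the side told here as the reactant is the one that it lists as the product, and the barrier told here is counted from the data set's own energies of the saddle point and of that side. The calculation gives a barrier of 54.0 kcal/mol in electronic energy at B3LYP-D3/TZVP in the gas phase (above the reactant as the data set optimised it on its own). For the two sides it gives a reaction energy of -39.4 kcal/mol in electronic energy at B3LYP-D3/TZVP in the gas phase (between the molecules of the two sides, each as the data set optimised it on its own). The way back has a reverse barrier of 93.4 kcal/mol in electronic energy at B3LYP-D3/TZVP in the gas phase (above the product as the data set optimised it on its own).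

The verdicts, item by item. On the barrier: the blind forecast of 28.0 kcal/mol for the barrier in electronic energy at B3LYP-D3/TZVP in the gas phase (above the reactant as the data set optimised it on its own) was 26.0 kcal/mol too low. On the breaking bond of N7: the blind forecast of 1.95 Å for N7-C4 at the transition state was 0.30 Å too long. On the forming bond of N7: the forecast of 2.05 Å for N7-C6 was 0.02 Å too short, which counts as a hit. On the position of the saddle point: the blind forecast that the transition state would be central holds: this is a central transition state.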